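`CC(=O)c1ccc([C:9](=[CH2:3])[CH2:2][Se@@:1](C)=[O:7])cc1`

As drawn, Se1 carries a methyl group, the doubly bound oxygen O7 and the methylene carbon C2. Next to C2 stands C9, which bears a benzene ring with an acetyl group in the para position and is doubly bonded to the terminal methylene carbon C3. The step reads `CC(=O)c1ccc([C:9](=[CH2:3])[CH2:2][Se@@:1](C)=[O:7])cc1>>CC(=O)c1ccc([C:9]([CH2:3][O:7][Se:1]C)=[CH2:2])cc1`. In the drawing, C3-O7 forms and C2-Se1 breaks, while C9-C2 rises to a double bond, C3-C9 drops to a single bond and Se1-O7 drops to a single bond. At the transition state the reacting atoms form a ring of five atoms: Se1, O7, C3, C9 and C2. As drawn, from left to right, this step is a [2,3]-sigmatropic rearrangement of an allylic sulfoxide or selenoxide (the Mislow-Evans type).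

The forecaster judged that the carbon-selenium bond would be long and weak, so that stretching it should cost little. The oxygen on selenium should be nucleophilic. The forecaster mistakenly held that the aryl ring on C9 would delocalize positive character as the carbon-selenium bond loosens, though such charge falls on the ends of the allyl unit and C9 is its middle carbon, and it expected the para acetyl group to damp that supposed help only slightly. The methyl group on selenium should not hinder the ring from closing. The forecaster assumed that a weak contact might favour the lowest reactant minimum, and it reasoned that the barrier would be raised on that account. The step was expected to be easy. The forecaster argued that the product would trade a selenium-oxygen double bond and a selenium-carbon bond for a strong carbon-oxygen single bond and a selenium-oxygen single bond. It reasoned that selenium would hold an oxide oxygen poorly. The forecaster mistakenly thought that a conjugated alkene would replace an isolated one, though the alkene is conjugated with the aryl ring in both isomers, and it concluded that the product would be clearly the more stable isomer.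

Here the level is ωB97M-V/def2-TZVP//B3LYP-D3(BJ)/def2-SVP in the gas phase, energies are told in electronic energy and a barrier is measured from the reactant at its lowest located minimum, save where something else is named. The calculation gives the step a barrier of 17.3 kcal/mol above the reactant at its lowest located minimum, in electronic energy at ωB97M-V/def2-TZVP//B3LYP-D3(BJ)/def2-SVP in the gas phase. The blind forecast of 12.0 kcal/mol for the barrier in electronic energy above the reactant at its lowest located minimum at ωB97M-V/def2-TZVP//B3LYP-D3(BJ)/def2-SVP in the gas phase came out 5.3 kcal/mol too low.

The path itself starts from a minimum of its own, and that starting point yields a barrier of 16.1 kcal/mol above the minimum at the reactant end of the path, in electronic energy at ωB97M-V/def2-TZVP//B3LYP-D3(BJ)/def2-SVP in the gas phase.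

The next variable is the level of theory. Level after level on the same structures (the saddle point and the minima on both sides, from B3LYP-D3(BJ)/def2-SVP), the barrier in electronic energy above the reactant at its lowest located minimum in the gas phase reads 10.5 kcal/mol at B3LYP-D3(BJ)/def2-SVP, 11.3 kcal/mol at B3LYP/6-31G(d), 12.7 kcal/mol at PBE0-D3(BJ)/def2-SVP, 14.8 kcal/mol at PBE0-D3(BJ)/def2-TZVP and 17.3 kcal/mol at ωB97M-V/def2-TZVP. The first comparison starts from the level of the geometries, and set against B3LYP-D3(BJ)/def2-SVP, B3LYP/6-31G(d)//B3LYP-D3(BJ)/def2-SVP moves the barrier, counted from the reactant at its lowest located minimum, by 0.8 kcal/mol: the two values count as about the same; both barriers are in electronic energy in the gas phase. The second uses the same reference, and set against B3LYP-D3(BJ)/def2-SVP, PBE0-D3(BJ)/def2-SVP//B3LYP-D3(BJ)/def2-SVP raises the barrier, counted from the reactant at its lowest located minimum, by 2.2 kcal/mol; both barriers are in electronic energy in the gas phase. The third uses it too, and set against B3LYP-D3(BJ)/def2-SVP, PBE0-D3(BJ)/def2-TZVP//B3LYP-D3(BJ)/def2-SVP raises the barrier, counted from the reactant at its lowest located minimum, by 4.3 kcal/mol; both barriers are in electronic energy in the gas phase.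

Continuum solvent comes last, with two models for each of two solvents. Going from the gas phase to a conductor-like polarizable continuum model of acetonitrile at B3LYP-D3(BJ)/def2-SVP, in electronic energy, raises the barrier, counted from the reactant at its lowest located minimum, by 1.8 kcal/mol, and going from the gas phase to the SMD (solvation model based on density) continuum model of acetonitrile at B3LYP-D3(BJ)/def2-SVP, in electronic energy, raises the barrier, counted from the reactant at its lowest located minimum, by 1.7 kcal/mol. For the second solvent, going from the gas phase to a conductor-like polarizable continuum model of toluene at B3LYP-D3(BJ)/def2-SVP, in electronic energy, moves the barrier, counted from the reactant at its lowest located minimum, by 1.0 kcal/mol: the two values count as about the same, and going from the gas phase to the SMD (solvation model based on density) continuum model of toluene at B3LYP-D3(BJ)/def2-SVP, in electronic energy, moves the barrier, counted from the reactant at its lowest located minimum, by 0.8 kcal/mol: the two values count as about the same.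

What remains is where the step leads. The step closes with a -19.3 kcal/mol reaction energy between the minima at the two ends of the path, in electronic energy at B3LYP-D3(BJ)/def2-SVP in the gas phase. The same path has a -14.8 kcal/mol reaction energy between the minima at the two ends of the path, in electronic energy at ωB97M-V/def2-TZVP//B3LYP-D3(BJ)/def2-SVP in the gas phase. The isomers have a -13.7 kcal/mol reaction energy between the reactant and the product, each at its lowest located minimum, in electronic energy at ωB97M-V/def2-TZVP//B3LYP-D3(BJ)/def2-SVP in the gas phase. The blind forecast of -14.0 kcal/mol for the reaction energy in electronic energy between the reactant and the product, each at its lowest located minimum at ωB97M-V/def2-TZVP//B3LYP-D3(BJ)/def2-SVP in the gas phase came out 0.3 kcal/mol too low, which counts as a hit.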